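`C[N:4]1C[C:2]1(N)[CH:3]=[CH2:6].[H][H]`

Six atoms make up the ring in which the bonds change: N4, C2, C3, C6, Ha and Hb. Four of them belong to `C=CC1(N)CN1C`, written with labels as `C[N:4]1C[C:2]1(N)[CH:3]=[CH2:6]`, and the other two are the atoms of dihydrogen, `[H][H]`. In the drawn reactant N4 carries a methyl group and sits in a three-membered ring beside a methylene carbon and C2. C2 also bears an amino group and the vinyl group, whose inner carbon is C3 and whose methylene end is C6. The product is the open chain `C[NH:4]C/[C:2](N)=[CH:3]/[CH3:6]`.

Reading the two structures side by side gives the list of changes. N4-C2 breaks, and the small ring opens. Hb-Ha breaks as well. N4-Hb forms, which leaves the ring nitrogen as a secondary amine. C6-Ha forms, which turns the methylene end into a methyl group. C2-C3 rises to a double bond, and C6-C3 drops to a single bond. The double bond therefore moves one position along the chain, toward the carbon that held the ring nitrogen.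

The drawings leave three things open. Do the ring opening and the splitting of dihydrogen go along the path side by side, or one after the other? Where on the path does the transition state lie? How high is the barrier?

Two conventions are needed for what comes next. For the description of bonding, the charges are IAO charges and the bond orders are of Wiberg's kind, in the IAO basis. For the energies, unless something else is named, an energy here is an electronic energy at B3LYP-D3(BJ)/def2-SVP in the gas phase, and a barrier is counted from the complex of the two partners.

The walk along the path starts at the reactant end, where the things to look at are the length of the ring bond and the distances from the two hydrogen atoms to their future partners. The calculation finds that at 2% of the stretch of the path in which the bonds change the electronic energy at B3LYP-D3(BJ)/def2-SVP in the gas phase is 14.9 kcal/mol above the complex of the two partners, with C6-Ha at 3.10 Å (bond order 0.00), N4-Hb at 2.30 Å (0.02), Hb-Ha at 0.77 Å (0.98), N4-C2 at 1.73 Å (0.70).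

The next thing to look at is dihydrogen itself, and with it the two contacts from Hb to the nitrogen and from Ha to the methylene end, at a point nearer the product end. There, at 75% of the stretch of the path in which the bonds change the electronic energy at B3LYP-D3(BJ)/def2-SVP in the gas phase is 42.1 kcal/mol above the complex of the two partners, with C6-Ha at 2.00 Å (bond order 0.16), N4-Hb at 1.50 Å (0.32), Hb-Ha at 0.92 Å (0.64), N4-C2 at 2.19 Å (0.26).

The question of sequence has its own answer for the ring bond and the bond within dihydrogen: along the path N4-C2 changes before Hb-Ha. Where does each of these two changes reach its midpoint? In the computed bond orders N4-C2 is half changed at 38% of the stretch of the path in which the bonds change, and Hb-Ha is half changed at 80% of that stretch. For the nitrogen's new bond and the bond that gives up Hb, along the path Hb-Ha and N4-Hb change together. As to the number of stages, the path has a single stage.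

What remains is the position of the top and its height. In the computed path the transition state comes at 79% of the stretch of the path in which the bonds change. The climb to it comes out as a barrier in electronic energy above the complex of the two partners at B3LYP-D3(BJ)/def2-SVP in the gas phase that comes to 42.9 kcal/mol. On the same geometries, the second method yields a barrier in electronic energy above the complex of the two partners at ωB97M-V/def2-TZVP//B3LYP-D3(BJ)/def2-SVP in the gas phase that comes to 52.9 kcal/mol.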